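What can be read off the drawing before any energy is asked for? In `C[S-:3]` the sulfur S3 bears a methyl group and the negative charge. In `COC(=O)[CH2:6][Br:1]` the carbon C6 carries two hydrogens, the bromine Br1 and, next to it, the ester group. S3-C6 forms and C6-Br1 breaks in the same step, which leaves `COC(=O)CSC` and `[Br-]`.

How high should the climb be? The forecaster reasoned that a primary carbon would leave the sulfur an open approach. It reasoned that the neighbouring carbonyl would spread the electron density passing through the central carbon and so ease the displacement. The forecaster judged bromide a good leaving group and the thiolate a soft, polarizable partner for it. It thought that the continuum would stabilise the two localized anions somewhat better than the spread-out charge at the saddle point. For the reaction energy, the forecaster argued that the new bond to sulfur would be the stronger one and that bromide would be the better-stabilised anion.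

What must be fixed before a number means anything? The convention: the level is ωB97M-V/def2-TZVP//B3LYP-D3(BJ)/ma-def2-SVP (with p functions on hydrogen) in a conductor-like polarizable continuum model of acetonitrile and the energies are given in electronic energy, unless something else is named; a barrier is counted from the separated molecules; the geometries were optimised in that medium too. With that settled, the saddle point stands at a 1.3 kcal/mol barrier in electronic energy above the separated molecules at ωB97M-V/def2-TZVP//B3LYP-D3(BJ)/ma-def2-SVP (with p functions on hydrogen) in a conductor-like polarizable continuum model of acetonitrile. On the height of the climb, the blind forecast of 10.0 kcal/mol for the barrier in electronic energy above the separated molecules at ωB97M-V/def2-TZVP//B3LYP-D3(BJ)/ma-def2-SVP (with p functions on hydrogen) in a conductor-like polarizable continuum model of acetonitrile lies 8.7 kcal/mol over the calculated value.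

Where do the products lie? Across the step the computed balance is a reaction energy of -43.6 kcal/mol in electronic energy between the separate, relaxed molecules of the two sides at ωB97M-V/def2-TZVP//B3LYP-D3(BJ)/ma-def2-SVP (with p functions on hydrogen) in a conductor-like polarizable continuum model of acetonitrile. The blind forecast of -21.0 kcal/mol for the reaction energy in electronic energy between the separate, relaxed molecules of the two sides at ωB97M-V/def2-TZVP//B3LYP-D3(BJ)/ma-def2-SVP (with p functions on hydrogen) in a conductor-like polarizable continuum model of acetonitrile lies 22.6 kcal/mol over the calculated value.

What does the same saddle point give when only the level is changed? Set side by side, on the geometries optimised at B3LYP-D3(BJ)/ma-def2-SVP (with p functions on hydrogen), the saddle point's and those of the minima on both sides, the barrier in electronic energy above the separated molecules in a conductor-like polarizable continuum model of acetonitrile comes to -3.0 kcal/mol at B3LYP-D3(BJ)/ma-def2-SVP (with p functions on hydrogen), -5.1 kcal/mol at B3LYP-D3(BJ)/def2-TZVP, -2.8 kcal/mol at PBE0-D3(BJ)/def2-TZVP, 3.2 kcal/mol at ωB97X-D/def2-TZVP and 1.3 kcal/mol at ωB97M-V/def2-TZVP.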